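`C/[N:8]=[N:9]/[O:5][CH3:2]`

C2-N9 and C2-O5 are the bonds to watch in `C/[N:8]=[N:9]/[O:5][CH3:2]>>C/[N:8]=[N+:9](/[O-:5])[CH3:2]`: which one has to be made, and which one broken? What changes in this step is this: a carbon-nitrogen bond forms and a carbon-oxygen bond breaks; the class of this step holds steps that start from one molecule, taken from two public data sets and computed anew, that share one pattern of such changes with it. The class takes in which changing bonds share an atom and leaves out all else in a structure; in size the members go up to 10 non-hydrogen atoms.

Read the reactant with me. What do you have in `C/[N:8]=[N:9]/[O:5][CH3:2]`? An open chain of five non-hydrogen atoms, neutral, with no formal charge on any atom. A methyl group sits on N8, and N8 is joined by a double bond to N9. N9 has a single bond to O5, and O5 bears the second methyl group, whose carbon is C2. Which atom do the two changing bonds share? C2, the methyl carbon, which carries three hydrogens and is bonded to O5 as its one heavy neighbour. What do the reacting atoms do at the saddle point? There C2, O5 and N9 form a ring of three atoms, and N8 lies outside it. And what is new in `C/[N:8]=[N+:9](\[CH3:2])[O-:5]`? C2-N9 is the new bond. N9 now has three neighbours, C2, N8 and O5, and bears a formal positive charge. O5 is bonded to N9 alone and bears a formal negative charge.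

In this class one molecule passes through the saddle point; its barriers here are measured from the minimum at the reactant end of the path, at B3LYP-D3(BJ)/def2-SVP, gas phase, on that level's own geometries and harmonic frequencies. A barrier with zero-point energy is the electronic barrier plus the change in the energy that vibrations retain at absolute zero. -2.0 kcal/mol: that is the correction of this step, whose barrier is 73.0 kcal/mol in electronic energy and 71.0 kcal/mol with zero-point energy. 111 steps of the class are counted: their median correction is -1.9 kcal/mol, and four of five run from -2.2 kcal/mol to -1.4 kcal/mol; this step's correction lies inside that range. With only the electronic barrier of a further step in hand: take off 1.9 kcal/mol, keep 0.5 kcal/mol as margin; at least four of five counted steps lay inside. For this step the median correction gives 71.1 kcal/mol, the computed barrier 71.0 kcal/mol: a gap of 0.1 kcal/mol, inside the margin.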